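`COB(OC)[C:6]1=[CH:8][C@H:10]2[O:7][C:5](=O)[C@:9]1(C(F)(F)F)[CH:11]=[CH:4]2`

The bonds at stake are C9-C5 and C10-O7, in this step: `COB(OC)[C:6]1=[CH:8][C@H:10]2[O:7][C:5](=O)[C@:9]1(C(F)(F)F)[CH:11]=[CH:4]2>>O=[C:5]=[O:7].COB(OC)[c:6]1[c:9](C(F)(F)F)[cH:11][cH:4][cH:10][cH:8]1`.

The step drawn here, read from left to right, is a retro-Diels-Alder loss of carbon dioxide from the bicyclic adduct of a 2-pyrone and an alkyne.

What is the molecule on the left? It is a single bicyclic molecule. C9 and C10 are its bridgeheads, and three bridges of two atoms join them: C6 and C8, C11 and C4, and C5 and O7. The bridge through C5 and O7 belongs to a lactone, with its carbonyl group at C5.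

What sits at the reacting atoms? C9 bears the trifluoromethyl group beside its ring bonds to C5, C6 and C11. C10 bears a hydrogen beside its ring bonds to O7, C8 and C4. C6 bears a boron atom with two methoxy groups. C6-C8 and C11-C4 are drawn as double bonds.

What stands on the right? There are two separate molecules. One is carbon dioxide, made of C5, O7 and the carbonyl oxygen. The other is a benzene ring of C6, C9, C11, C4, C10 and C8, with the boron group on C6 and the trifluoromethyl group on the neighbouring C9.

Which bonds are gone, and which are new? C9-C5 breaks, and C10-O7 breaks. No bond forms between atoms that are apart on the left. O7-C5 rises to a double bond. C9-C11, C9-C6, C4-C10 and C10-C8 gain double-bond character in the new benzene ring. C11-C4 and C6-C8, double on the left, are bonds of that ring on the right.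

Both levels are run on one set of geometries, from B3LYP-D3(BJ)/def2-SVP; electronic energies in the gas phase are used throughout; a reaction energy is the difference between the separate, relaxed molecules of the two sides. From B3LYP/def2-SVP to B3LYP-D3(BJ)/def2-SVP this step's reaction energy goes from -55.1 kcal/mol to -48.1 kcal/mol: the reaction energy shifts by +7.0 kcal/mol. Over 367 counted steps of this class, the shift has its median at +5.7 kcal/mol; +5.4 kcal/mol to +6.4 kcal/mol holds eight of ten; this step is among those counted and lies over that span. For a further step in this class, the reaction energy at B3LYP-D3(BJ)/def2-SVP is estimated as the one at B3LYP/def2-SVP plus 5.7 kcal/mol, with a margin of 0.7 kcal/mol, that span's farthest reach from its median; it is the shift's spread that the margin measures: how near either level comes to the true value is another matter. Worked on this step, -55.1 kcal/mol plus 5.7 kcal/mol makes -49.4 kcal/mol, where B3LYP-D3(BJ)/def2-SVP gives -48.1 kcal/mol, a gap of 1.3 kcal/mol, outside the margin.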